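A: Here is the problem. Take `C[CH:1](N)[C:2]#[C:5][NH2:9]>>C/[C:1](N)=[CH:2]/[C-:5]=[NH2+:9]`, in which one hydrogen changes its carbon. Unless something else is named, an energy here is an electronic energy at B3LYP-D3/TZVP in the gas phase, and a barrier is counted from the reactant as the data set optimised it on its own. The energies are the RGD1 data set's own, at B3LYP-D3/TZVP; the set assigned the saddle point to this reaction with a trained classifier and reports no path followed from it at a DFT level; bond orders and charges are ours, at B3LYP-D3(BJ)/def2-SVP on the data set's geometries. How high is the barrier, and what is the reaction energy?

B: Read the structures to me before any number.

A: In the reactant C1 carries a methyl group, an amino group, H1 and the alkyne carbon C2. C2 is triply bonded to C5, and C5 bears the amino nitrogen N9. In the product the former H1 sits on C2. Between the two pictures C1-H1 breaks and C2-H1 forms.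

B: And the skeleton around it?

A: As drawn, C1-C2 rises to a double bond. C2-C5 drops to a single bond. N9-C5 rises to a double bond, with a formal negative charge on C5 and a formal positive charge on N9.

B: C1 and C2 are neighbours. What ring do the reacting atoms make at the saddle point?

A: C1, C2 and H1, a ring of three atoms. Where does H1 sit between its two carbons?

B: The geometry shows C2-H1 at 1.34 Å and C1-H1 at 1.41 Å at the transition state. How much bonding does H1 keep to each carbon?

A: A convention is needed here: bond orders are Wiberg bond orders in the IAO basis and charges are IAO charges, at B3LYP-D3(BJ)/def2-SVP on the data set's geometries. The calculation gives a C1-H1 bond order of 0.42 at the transition state and a C2-H1 bond order of 0.41.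

B: As shares of the whole change?

A: On that: C1-H1 stands at 54% of its change in bond order, and C2-H1 stands at 44% of its change in bond order. For the pair, on average the two forming and breaking bonds stand at 49% of their change in bond order, and the saddle point is central.

B: Has the carbon and nitrogen framework changed along with the hydrogen?

A: The calculation gives a C1-C2 bond order of 1.21 at the transition state, a C2-C5 bond order of 1.88 and an N9-C5 bond order of 1.38. As a single measure of all five bonds it gives a synchronicity of 0.89 at the transition state.

B: Is H1 closer to a proton or to a hydride in that ring?

A: The charges speak to that: the calculation gives a charge of 0.13 e on H1 at the transition state, a charge of 0.15 e on C1 and a charge of -0.27 e on C2.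

B: Now the question asked. What does a three-membered ring with a bridging hydrogen cost?

A: The calculation gives a 50.6 kcal/mol barrier in electronic energy at B3LYP-D3/TZVP in the gas phase (above the reactant as the data set optimised it on its own).

B: And how does the charge-separated product compare with the alkyne?

A: The calculation gives a reaction energy of -5.9 kcal/mol in electronic energy at B3LYP-D3/TZVP in the gas phase (between the molecules of the two sides, each as the data set optimised it on its own).

B: Then the way back?

A: For the back reaction the calculation gives a reverse barrier of 56.5 kcal/mol in electronic energy at B3LYP-D3/TZVP in the gas phase (above the product as the data set optimised it on its own).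

The answer: a barrier of 50.6 kcal/mol in electronic energy at B3LYP-D3/TZVP in the gas phase (above the reactant as the data set optimised it on its own); a reaction energy of -5.9 kcal/mol in electronic energy at B3LYP-D3/TZVP in the gas phase (between the molecules of the two sides, each as the data set optimised it on its own).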